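I start with what is drawn. One molecule is `C=C[N:3]=[N+:8]=[N-:7]`. It is an azide chain of three nitrogens, N3, N8, N7. N3 carries a vinyl group. N8 is drawn with a positive formal charge, N7 with a negative one, and N7 is the open end of the chain.

The other molecule is `CC/[CH:9]=[CH:1]/C=O`. Its reacting atoms are the two carbons of the double bond. C9 carries an ethyl group. C1 sits next to the aldehyde group. The double bond is drawn trans.

Now the product, `C=C[N:3]1[N:8]=[N:7][C@H:1](C=O)[C@H:9]1CC`. I trace the ring: N3, N8, N7, C1, C9 and back to N3. Five atoms as drawn. Two bonds are new. N3-C9 forms. N7-C1 forms. That fixes the orientation: the nitrogen with the vinyl group ends up beside the carbon with the ethyl group, and the chain's end nitrogen ends up beside the carbon that holds the aldehyde group. C9-C1 drops to a single bond. N3-N8 drops to a single bond. N8 and N7 keep a double bond in the drawing, and the formal charges are gone.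

At the saddle point the reacting atoms form a ring of five atoms, and the aldehyde's carbonyl group is s-cis to the reacting double bond beside it. The geometry of that saddle point, and of the minima on both sides, comes from B3LYP-D3(BJ)/def2-SVP in the gas phase. Every other level is a single point on those structures.

Now I need an energy, and a convention for it: barriers are counted from the separated molecules; unless something else is named they are given in electronic energy, in the gas phase, at B3LYP-D3(BJ)/def2-SVP.

What do I want to learn? How does the barrier of this one step differ when only the level is exchanged? In which direction, and by how much?

I take the shifts before the barriers themselves. I keep the name and exchange the basis set: going from B3LYP-D3(BJ)/def2-SVP to B3LYP-D3(BJ)/def2-TZVP//B3LYP-D3(BJ)/def2-SVP, in electronic energy in the gas phase, raises the barrier, counted from the separated molecules, by 4.5 kcal/mol. Next level: going from B3LYP-D3(BJ)/def2-SVP to M06-2X/6-31G(d)//B3LYP-D3(BJ)/def2-SVP, in electronic energy in the gas phase, raises the barrier, counted from the separated molecules, by 3.8 kcal/mol. The third level: going from B3LYP-D3(BJ)/def2-SVP to ωB97X-D/def2-SVP//B3LYP-D3(BJ)/def2-SVP, in electronic energy in the gas phase, raises the barrier, counted from the separated molecules, by 3.8 kcal/mol.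

Now the barriers, in the same order. I begin with the geometry's own level, where the calculation finds a barrier of 12.1 kcal/mol in electronic energy above the separated molecules at B3LYP-D3(BJ)/def2-SVP in the gas phase. With the other basis set the saddle point comes with a barrier of 16.6 kcal/mol in electronic energy above the separated molecules at B3LYP-D3(BJ)/def2-TZVP//B3LYP-D3(BJ)/def2-SVP in the gas phase. The next single point yields a barrier of 15.9 kcal/mol in electronic energy above the separated molecules at M06-2X/6-31G(d)//B3LYP-D3(BJ)/def2-SVP in the gas phase. For the third single point I write down a barrier of 16.0 kcal/mol in electronic energy above the separated molecules at ωB97X-D/def2-SVP//B3LYP-D3(BJ)/def2-SVP in the gas phase.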